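How high is the barrier of the step drawn below, and how long are its two changing bonds at the transition state?

To the forecaster only the structures, the bonds that change, the level and the medium were visible, with no number of the calculation among them. The step as drawn is `c1(cccc2c1C(=O)C(=O)N2C[N:2]1CCCCC1)Br.C[CH2:8][Br:9]>>c1c2N(C(=O)C(=O)c2c(cc1)Br)C[N+:2]1([CH2:8]C)CCCCC1.[Br-:9]`. The drawing shows a displacement of halide from an alkyl halide by a tertiary amine. In the reactants N2 is bonded to three carbon atoms, and C8 carries Br9 and a methyl group. N2-C8 forms and C8-Br9 breaks. In the products N2 bears a formal positive charge and Br9 stands alone as bromide.

The forecaster reasoned that charge separation between a neutral pair should be strongly disfavoured here. It reasoned that the ring and the large substituent would shield N2. The forecaster argued that the methylene bridge to the amide nitrogen of the dicarbonyl ring should draw density from N2 and weaken it as a nucleophile. The methyl group on C8 was thought to raise the barrier above that of a methyl halide. Against this, the forecaster argued that the large polarizable substrate could stabilise the growing dipole. Attractive contacts near the departing bromine should help as well. The forecaster judged that these effects should balance at a single value for the barrier.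

The forecaster pictured a late transition state with much charge transferred to the departing bromine. It reasoned that C8-Br9 should be stretched well beyond its normal length. It reasoned that N2-C8 should be fairly short and clearly longer than the final bond.

The coordinates and energies are those of the neural network potential OrbMol v2. In what comes next, the measure is gas-phase electronic energy, from the separated molecules, save where noted. For the height of the step, the computation shows a barrier of 28.0 kcal/mol. The blind guess of 26.0 kcal/mol for the barrier lay 2.0 kcal/mol too low. The path was traced from a single initial conformer.

The two changing bonds come next. GFN2-xTB yielded the Wiberg bond orders and the charges. The computed saddle point has N2-C8 with a bond order of 0.36 at the saddle and C8-Br9 with a bond order of 0.51. Its geometry has N2-C8 at 1.99 Å at the saddle point. The forecast of 2.02 Å for N2-C8 proved 0.03 Å too long. The product has N2-C8 at 1.53 Å at the product end of the path. For the bond to bromine, the reactant has C8-Br9 of length 1.95 Å at the start of the path. The saddle point has C8-Br9 measuring 2.53 Å at the saddle. The guess of 2.58 Å for C8-Br9 lay 0.05 Å too long. The potential was trained to match ωB97M-V in def2-TZVPD.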